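A: Begin with what the forecaster could see. It had the drawn ring `[O:9]1[CH2:3][O:5][CH2:8]1`, the two product molecules `[O:5]=[CH2:3]` and `[O:9]=[CH2:8]`, and the list of bonds that change. It had no energy, no length and no bond order from any calculation.

B: Read the structure to me.

A: A ring of four atoms as drawn, carbon and oxygen alternating. C3 is bonded to O9 and to O5, and C8 likewise. C3-O9 breaks and C8-O5 breaks. C3-O5 rises to a double bond, and C8-O9 rises to a double bond. Each carbon is a methylene group with nothing else on it.

B: How did the forecaster get from there to lengths?

A: The forecaster reasoned that a symmetric starting ring would most naturally lead to a symmetric saddle point. It therefore assumed that both breaking bonds would stretch to the same extent. It expected them to be stretched clearly beyond their ring values yet short of full separation.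

B: And the barrier?

A: The forecaster argued that a simultaneous cleavage of this type should carry an electronic penalty. It thought that the unsubstituted methylene groups would offer no help to developing charge or radical character at carbon. The forecaster reasoned that the oxygen lone pairs would feed into the growing carbonyl groups, which should take something off the cost. It expected the result to stay below the price of plain homolysis of a carbon-oxygen bond.

B: Where on the path did it put the saddle point?

A: The forecaster thought that the release of energy would pull the saddle back toward the ring. It judged that the stretch of the breaking bonds would still be considerable, and its guess was a central transition state.

B: Then the geometry. Where does the ring start?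

A: The optimised ring has C3-O9 at 1.42 Å at the reactant end of the path and C8-O5 at 1.42 Å.

B: And at the saddle point, taking one bond at a time?

A: The reacting atoms form a ring of four atoms there, and the structure has C3-O9 at 1.85 Å at the transition state. On that distance, the forecast of 1.92 Å for C3-O9 was 0.07 Å too long, which counts as a hit.

B: The partner bond?

A: The same structure shows C8-O5 at 1.85 Å. The forecast of 1.92 Å for C8-O5 was 0.07 Å too long, which counts as a hit.

B: Is it a true saddle point, and what moves in the mode?

A: It carries a single imaginary frequency of 834i cm-1. Within that motion, C3-O9 makes up 50% of the stretching of the two breaking bonds in the imaginary mode.

B: How far have the bonds come? Say what the measures are.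

A: A word on definitions: the bond orders are of Wiberg's kind, in the IAO basis and the charges are IAO charges, at B3LYP-D3(BJ)/def2-SVP. The breaking bonds are described by the bond order of C3-O9 at the transition state, 0.45, and that of C8-O5, 0.45, are about the same. The retained bonds show a C3-O5 bond order of 1.39 at the transition state and a C8-O9 bond order of 1.39.

B: In terms of progress?

A: In the calculation, on average the two breaking bonds stand at 53% of their change in bond order, and along the path the bonds change in one stage. As to the position of the saddle, the blind forecast that the transition state would be central holds: the saddle point is central.

B: Do the charges shift?

A: On carbon there is a charge of 0.18 e on C3 at the reactant end of the path and a charge of 0.20 e on C3 at the transition state. On oxygen there is a charge of -0.42 e on O5 at the reactant end of the path and a charge of -0.45 e on O5 at the transition state.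

B: Now the energies. What is the convention?

A: Here barriers are counted from the minimum at the reactant end of the path; unless something else is named they are given in electronic energy, in the gas phase, at ωB97M-V/def2-TZVP//B3LYP-D3(BJ)/def2-SVP. Between ring and fragments lies a -0.6 kcal/mol reaction energy in electronic energy between the minima at the two ends of the path at ωB97M-V/def2-TZVP//B3LYP-D3(BJ)/def2-SVP in the gas phase.

B: And the climb, across the methods?

A: One functional yields a 47.0 kcal/mol barrier in electronic energy above the minimum at the reactant end of the path at M06-2X/def2-TZVP//B3LYP-D3(BJ)/def2-SVP in the gas phase. The geometry's own method has a 41.8 kcal/mol barrier in electronic energy above the minimum at the reactant end of the path at B3LYP-D3(BJ)/def2-SVP in the gas phase. The reference value is a 42.8 kcal/mol barrier in electronic energy above the minimum at the reactant end of the path at ωB97M-V/def2-TZVP//B3LYP-D3(BJ)/def2-SVP in the gas phase.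

B: Set against the forecast?

A: The blind forecast of 45.0 kcal/mol for the barrier in electronic energy above the minimum at the reactant end of the path at ωB97M-V/def2-TZVP//B3LYP-D3(BJ)/def2-SVP in the gas phase was 2.2 kcal/mol too high.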